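`Clc1cccc(/[CH:1]=[CH:9]\[CH2:7][O:6][CH:2]=[CH2:5])c1`

Two bonds carry this rearrangement: C5-C1 forms and O6-C7 breaks. The reactant `Clc1cccc(/[CH:1]=[CH:9]\[CH2:7][O:6][CH:2]=[CH2:5])c1` is an allyl vinyl ether. Its vinyl group, C5 and C2, is bound through O6 to the methylene carbon C7, and C7 is joined to the alkene carbons C9 and C1, of which C1 bears the chlorophenyl ring. In the product `Clc1cccc([C@H:1]([CH2:5][CH:2]=[O:6])[CH:9]=[CH2:7])c1` the terminal vinyl carbon C5 is attached to C1, and O6 has no link to C7 any more. The remaining four bonds of the chain adjust as drawn. C2-O6 rises to a double bond and gives the aldehyde, and C7-C9 rises to a double bond and gives the new terminal alkene. C5-C2 drops to a single bond, and C9-C1 drops to a single bond. The six reacting atoms form a ring of six atoms at the transition state, and the calculation assigns it the boat shape.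

Three things are left open by the drawn structures. Do C5-C1 and O6-C7 change together or one after the other? Where on the path does the transition state lie? How high is the barrier?

Two conventions come ahead of the numbers. Throughout, bond orders are Wiberg bond orders in the IAO basis and charges are IAO charges. As for the energies, what follows is electronic energy at B3LYP-D3(BJ)/def2-SVP in the gas phase wherever nothing else is named, with each barrier counted from the minimum at the reactant end of the path.

The path is followed from the reactant end, and the quantities to watch are the distance between C5 and C1 and the state of the ether bond at C7. In the computed path, at 1% of the stretch of the path in which the bonds change the electronic energy at B3LYP-D3(BJ)/def2-SVP in the gas phase is 17.2 kcal/mol above the minimum at the reactant end of the path, with C5-C1 at 2.81 Å (bond order 0.02), O6-C7 at 1.51 Å (0.86).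

The question of sequence has a direct answer, which refers to this one path only: along the path C5-C1 lags behind O6-C7. Each of the two bonds has its own mark on the path: O6-C7 is half changed at 32% of the stretch of the path in which the bonds change, and C5-C1 is half changed at 59% of that stretch.

The location of the saddle point is read on the same scale: the transition state comes at 41% of that stretch.

What remains is the product end, where the points of interest are the new carbon-carbon contact at the aryl-bearing carbon and the separation of oxygen from the methylene carbon. There, at 97% of the stretch of the path in which the bonds change the electronic energy at B3LYP-D3(BJ)/def2-SVP in the gas phase is 6.4 kcal/mol above the minimum at the reactant end of the path, with C5-C1 at 1.71 Å (bond order 0.88), O6-C7 at 2.50 Å (0.02).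

The height of the path comes last. The saddle point corresponds to a barrier of 33.3 kcal/mol in electronic energy above the minimum at the reactant end of the path at B3LYP-D3(BJ)/def2-SVP in the gas phase. A single-point evaluation on the same geometries yields a barrier of 40.5 kcal/mol in electronic energy above the minimum at the reactant end of the path at ωB97M-V/def2-TZVP//B3LYP-D3(BJ)/def2-SVP in the gas phase.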